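Two bonds have to be made in `COC[C:7]#[N+:4][S-:5].CC/[CH:3]=[N:9]/C>>CC[C@@H:3]1[S:5][N:4]=[C:7](COC)[N:9]1C`: C7-N9 and S5-C3. The drawing shows no bond that breaks outright. N9-C3 drops to a single bond, and C7-N4 drops to a double bond. In `COC[C:7]#[N+:4][S-:5]`, S5 is a terminal atom joined only to N4; it carries the negative formal charge and N4 the positive one. C7 bears the methoxymethyl group, C3 bears the ethyl group and N9 bears the methyl group. The product `CC[C@@H]1SN=C(COC)N1C` is a five-membered ring.

As drawn, from left to right, this step is a 1,3-dipolar cycloaddition of a nitrile sulfide to an imine.

How high is the barrier to this step? From which starting point is it counted, and in which kind of energy? Here the level is ωB97M-V/def2-TZVP//B3LYP-D3(BJ)/def2-SVP in the gas phase, energies are told in electronic energy and a barrier is measured from the separated molecules, save where something else is named. On that footing the saddle point stands at a barrier of 1.9 kcal/mol at ωB97M-V/def2-TZVP//B3LYP-D3(BJ)/def2-SVP in the gas phase, in electronic energy, above the separated molecules. The two molecules also meet in a complex on this path, and that complex offers a second starting point. The same saddle point then carries a barrier of 9.5 kcal/mol at ωB97M-V/def2-TZVP//B3LYP-D3(BJ)/def2-SVP in the gas phase, in electronic energy, above the complex of the two partners.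

What happens to the number when the bare electronic energy gives way, term by term, to other kinds of energy? Each figure below belongs to this one saddle point.

Zero-point energy is the vibrational energy that a molecule keeps even in its lowest quantum state. With that term included, the calculation places the saddle point at a barrier of 3.1 kcal/mol at ωB97M-V/def2-TZVP//B3LYP-D3(BJ)/def2-SVP in the gas phase, in electronic energy with zero-point energy, above the separated molecules. At B3LYP-D3(BJ)/def2-SVP in the gas phase, electronic energy with zero-point energy in place of electronic energy raises the barrier, counted from the separated molecules, by 1.2 kcal/mol. Enthalpy is the next kind of energy, with a barrier of 2.8 kcal/mol at ωB97M-V/def2-TZVP//B3LYP-D3(BJ)/def2-SVP in the gas phase, in enthalpy, above the separated molecules. At B3LYP-D3(BJ)/def2-SVP in the gas phase, enthalpy in place of electronic energy moves the barrier, counted from the separated molecules, by 0.9 kcal/mol: the two values count as about the same.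

Free energy comes next, and its harmonic form gives a barrier of 15.7 kcal/mol at ωB97M-V/def2-TZVP//B3LYP-D3(BJ)/def2-SVP in the gas phase, in free energy (harmonic, 1 atm), above the separated molecules. At B3LYP-D3(BJ)/def2-SVP in the gas phase, free energy (harmonic, 1 atm) in place of electronic energy raises the barrier, counted from the separated molecules, by 13.8 kcal/mol. The treatment of the low modes is the following term, with a barrier of 16.4 kcal/mol at ωB97M-V/def2-TZVP//B3LYP-D3(BJ)/def2-SVP in the gas phase, in free energy (low modes after Grimme, 1 atm), above the separated molecules. The standard state is the final term, and the harmonic form then stands at a barrier of 13.8 kcal/mol at ωB97M-V/def2-TZVP//B3LYP-D3(BJ)/def2-SVP in the gas phase, in free energy (harmonic, 1 M), above the separated molecules. With the low modes treated as well, the computed figure is a barrier of 14.5 kcal/mol at ωB97M-V/def2-TZVP//B3LYP-D3(BJ)/def2-SVP in the gas phase, in free energy (low modes after Grimme, 1 M), above the separated molecules.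

Where does the step lead? The path has a reaction energy of -41.4 kcal/mol at ωB97M-V/def2-TZVP//B3LYP-D3(BJ)/def2-SVP in the gas phase, in electronic energy, between the minima at the two ends of the path. The geometry level returns a reaction energy of -33.9 kcal/mol at B3LYP-D3(BJ)/def2-SVP in the gas phase, in electronic energy, between the minima at the two ends of the path.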